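Note to self, start with the drawing. `[N-:5]=[N+:9]=[O:1]` is a chain of three atoms: O1 at one end, N5 at the other and N9 in the middle, with the formal plus charge on N9 and the formal minus charge on N5. `N#CCOC(=O)[CH:2]=[CH2:3]` has one carbon-carbon double bond, C2-C3. C2 carries the ester group and one hydrogen, and C3 is a plain methylene end with two hydrogens. The cyano group sits on the alcohol side of the ester, several atoms away from C2, with the ester oxygen and a methylene group in between.

Each end of the chain has to find a carbon, and there are two carbons, which gives two pairings. On the path called substituted carbon at oxygen, O1-C2 and N5-C3 form: `[N-:5]=[N+:9]=[O:1].N#CCOC(=O)[CH:2]=[CH2:3]>>N#CCOC(=O)[C@@H:2]1[O:1][N:9]=[N:5][CH2:3]1`. Its ring runs C2, O1, N9, N5, C3. On the path called substituted carbon at nitrogen, O1-C3 and N5-C2 form: `[N-:5]=[N+:9]=[O:1].N#CCOC(=O)[CH:2]=[CH2:3]>>N#CCOC(=O)[C@@H:2]1[N:5]=[N:9][O:1][CH2:3]1`. Its ring runs C2, N5, N9, O1, C3. Both products are rings of five atoms with N5 and N9 doubly bonded, and in both C2-C3 and O1-N9 drop to a single bond. The only difference between the two is which end of the chain lands on the ester-bearing carbon.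

The forecaster reasoned that the chain would be a weak nucleophile and that the alkene would be electron-poor. It reasoned that the filled orbital of the chain would donate into the empty orbital of the alkene. The forecaster thought that this empty orbital would be polarised toward C3. It thought that the filled orbital would have its larger share on N5, a premise that is probably mistaken, as the usual picture of this chain puts the larger share on the oxygen. From that premise, the forecaster expected that the best overlap would pair N5 with C3 and O1 with C2. The other pairing would put N5 on the ester-bearing carbon, and the forecaster argued that this would mismatch the orbital coefficients. The forecaster judged that the substituted carbon at oxygen path would have the lower barrier. It expected that the gap would be real but moderate.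

For the energies, the level is ωB97M-V/def2-TZVP//B3LYP-D3(BJ)/def2-SVP in the gas phase and the energies are given in electronic energy, unless something else is named; a barrier is counted from the separated molecules. On the ordering of the two barriers, the blind forecast that the substituted carbon at oxygen path would have the lower barrier does not hold: the barrier in electronic energy above the separated molecules at ωB97M-V/def2-TZVP//B3LYP-D3(BJ)/def2-SVP in the gas phase on the substituted carbon at nitrogen path, 27.6 kcal/mol, is lower than that on the substituted carbon at oxygen path, 28.8 kcal/mol. The blind forecast of 2.5 kcal/mol for the gap by which the substituted carbon at oxygen path would lie below the other, both barriers taken in electronic energy above the separated molecules at ωB97M-V/def2-TZVP//B3LYP-D3(BJ)/def2-SVP in the gas phase, came out 3.7 kcal/mol too large. In the calculation, the substituted carbon at nitrogen path is favoured over the substituted carbon at oxygen path, of the paths computed, and the barrier in electronic energy above the separated molecules at ωB97M-V/def2-TZVP//B3LYP-D3(BJ)/def2-SVP in the gas phase of the substituted carbon at oxygen path lies 1.2 kcal/mol above that of the substituted carbon at nitrogen path.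

Now the transition states themselves. In each, the reacting atoms form a ring of five atoms, and the ester carbonyl group is s-cis to the reacting double bond beside it. For reading how far the bonds have come, charges are IAO charges and bond orders are Wiberg bond orders in the IAO basis, at B3LYP-D3(BJ)/def2-SVP. The transition state is central in both paths. Taking the two new bonds of the pairing with O1 on the ester-bearing carbon, O1-C2 has covered 34% of the way to its product bond order at the transition state of the substituted carbon at oxygen path, and N5-C3 has covered 51% of the way to its product bond order. At the transition state of the substituted carbon at oxygen path, O1-C2 is less advanced than N5-C3.

The other pairing comes next. O1-C3 has covered 45% of the way to its product bond order at the transition state of the substituted carbon at nitrogen path, and N5-C2 has covered 43% of the way to its product bond order. O1-C3 and N5-C2 are about equally far along at the transition state of the substituted carbon at nitrogen path.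

What about the charges on the two ends of the chain? The two paths are about the same in the charge on O1 and the charge on N5, all at the transition state. The two carbons are worth a look of their own. With O1 on the ester-bearing carbon they carry -0.13 e on C2 at the transition state of the substituted carbon at oxygen path and -0.23 e on C3. With N5 on that carbon they carry -0.19 e on C2 at the transition state of the substituted carbon at nitrogen path and -0.17 e on C3.

Now the two rings as products. The reaction energy in electronic energy between the separate, relaxed molecules of the two sides at ωB97M-V/def2-TZVP//B3LYP-D3(BJ)/def2-SVP in the gas phase on the substituted carbon at nitrogen path, -6.7 kcal/mol, and that on the substituted carbon at oxygen path, -7.5 kcal/mol, are about the same.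

One more look at the barriers, this time with the energies from the geometry's own method: the barrier in electronic energy above the separated molecules at B3LYP-D3(BJ)/def2-SVP in the gas phase on the substituted carbon at nitrogen path, 23.3 kcal/mol, and that on the substituted carbon at oxygen path, 23.5 kcal/mol, are about the same.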